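`Cl[C:2]#[N+:6][O-:5].COc1ccc(C[C:9]#[CH:4])cc1`

The ring of atoms in which the bonds change has five members, C2, N6, O5, C4 and C9, and two molecules contribute to it in this reaction: `Cl[C:2]#[N+:6][O-:5].COc1ccc(C[C:9]#[CH:4])cc1>>COc1ccc(C[c:9]2[c:2](Cl)[n:6][o:5][cH:4]2)cc1`. One molecule is a nitrile oxide, a short chain in which C2 carries chlorine and is triple-bonded to N6, which bears the formal positive charge and is joined to O5, which bears the formal negative charge. It contributes three ring atoms, C2, N6 and O5, and the chlorine stands directly on the carbon end of the chain. The other molecule is a terminal alkyne that contributes C9 and C4, joined by a triple bond. C4 carries hydrogen. C9 carries a methylene group, and that methylene links the alkyne to a benzene ring with a methoxy group para to it. Two bonds form between the molecules: C2-C9 forms between the carbon end of the chain and the substituted alkyne carbon, and O5-C4 forms between the oxygen end and the terminal alkyne carbon. The product is an isoxazole, free of formal charges, whose ring holds C2-N6 and C9-C4 in place of the two triple bonds, with chlorine on C2, the methylene on C9 and hydrogen on C4. We have computed 47 reactions of this reaction's class ourselves and counted them into a card (the numbers of one class's reactions, counted together); as drawn, each of them is a 1,3-dipolar cycloaddition of a nitrile oxide to an alkyne; these reactions all pair a nitrile oxide with a terminal alkyne; for each the path counted is the one that bonds the substituted carbon of the alkyne to the carbon end of the dipole. The level is ωB97M-V/def2-TZVP//B3LYP-D3(BJ)/def2-SVP in the gas phase, the energies are electronic, and a barrier counts from the separated molecules. The card's barriers: median 14.2 kcal/mol; eight in ten from 10.7 kcal/mol to 16.7 kcal/mol. Tried on its own members, each left out in turn, the median of the others misses the calculated barrier by 1.9 kcal/mol on the mean; 66% of these estimates lie within two kcal/mol. The estimate for this reaction is 14.4 kcal/mol: the median of the members beside it. 10.1 kcal/mol is the barrier from this reaction's own calculation. That lies under the lower end of the span of the card's middle eight tenths. By 4.3 kcal/mol the estimate is too high: a miss larger than the card's mean error, 1.9 kcal/mol. At the saddle point, for C2-C9 the card's middle eight tenths run from 2.20 Å to 2.29 Å, the card's estimate is 2.25 Å, the calculated length 2.30 Å; for O5-C4 the card's middle eight tenths run from 2.26 Å to 2.39 Å, the card's estimate is 2.32 Å, the calculated length 2.36 Å.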